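How high is the barrier of the step `O=C[C:7]1=[CH:8][C:3](=O)[C@@H:6]1F>>O=C/[C:7]([CH:8]=[C:3]=O)=[CH:6]\F`, how long is C3-C6 at its transition state, and where on the path does that saddle point stand?

The forecaster saw the structures, the bonds that change, the level and the medium. It saw no number of the calculation. As drawn, from left to right, this step is an electrocyclic ring opening of a cyclobutenone to a vinylketene.

The drawing alone already shows a good deal. The reactant has a four-membered ring. Inside that ring, C3 carries the carbonyl oxygen, C6 carries the fluorine, C7 carries the formyl group, and C7 is double-bonded to C8. In the product, C3 is the ketene carbon, bonded to its oxygen and to C8, while C6 and C7 are joined by a double bond. Four bonds are involved: C3-C6 breaks, C3-C8 rises to a double bond, C7-C6 rises to a double bond, and C8-C7 drops to a single bond.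

From these structures the forecaster reasoned that the formyl group would accept electron density from the stretching C3-C6 bond, and it expected this to lower the barrier somewhat. The forecaster judged that the fluorine would rotate away from the forming ketene and lower the barrier further. The forecaster thought that opening such a ring would be costly but not extreme. At the saddle point C3-C6 should be clearly stretched, while the ketene should still be far from formed. The forecaster assumed that the overall reaction would be neither strongly downhill nor strongly uphill, and it inferred that the transition state would be central.

Now to the calculation. The path has a single stage. The optimised structures give a C3-C6 distance of 1.57 Å at the reactant end of the path and a C3-C6 distance of 2.06 Å at the transition state. The forecast of 2.15 Å for C3-C6 was 0.09 Å too long, which counts as a hit.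

The energies come next. Barriers are counted from the minimum at the reactant end of the path; unless something else is named they are given in electronic energy, in the gas phase, at B3LYP-D3(BJ)/def2-SVP. Between the two ends, the calculation places a reaction energy in electronic energy between the minima at the two ends of the path at B3LYP-D3(BJ)/def2-SVP in the gas phase that comes to -12.0 kcal/mol. For the climb to the saddle point, one evaluation on the same structures gives a barrier in electronic energy above the minimum at the reactant end of the path at M06-2X/def2-TZVP//B3LYP-D3(BJ)/def2-SVP in the gas phase that comes to 22.8 kcal/mol. A second gives a barrier in electronic energy above the minimum at the reactant end of the path at PBE0-D3(BJ)/def2-SVP//B3LYP-D3(BJ)/def2-SVP in the gas phase that comes to 22.0 kcal/mol. A third gives a barrier in electronic energy above the minimum at the reactant end of the path at ωB97X-D/def2-TZVP//B3LYP-D3(BJ)/def2-SVP in the gas phase that comes to 23.6 kcal/mol. The level of the geometry itself gives a barrier in electronic energy above the minimum at the reactant end of the path at B3LYP-D3(BJ)/def2-SVP in the gas phase that comes to 19.7 kcal/mol. The blind forecast of 26.0 kcal/mol for the barrier in electronic energy above the minimum at the reactant end of the path at B3LYP-D3(BJ)/def2-SVP in the gas phase was 6.3 kcal/mol too high.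

A continuum around the molecule is the next question. First, going from the gas phase to the SMD (solvation model based on density) continuum model of toluene at B3LYP-D3(BJ)/def2-SVP, in electronic energy, raises the barrier, counted from the reactant at its lowest located minimum, by 1.8 kcal/mol. Then, with a second medium, going from the gas phase to the SMD (solvation model based on density) continuum model of acetonitrile at B3LYP-D3(BJ)/def2-SVP, in electronic energy, raises the barrier, counted from the reactant at its lowest located minimum, by 3.1 kcal/mol.

That leaves the bonds at the saddle point. The charges are IAO charges and the bond orders are of Wiberg's kind, in the IAO basis. The optimised structure has C3-C6 with a bond order of 0.43 at the transition state and C3-C8 with a bond order of 1.31. The other two bonds on the list appear as C7-C6 with a bond order of 1.26 and C8-C7 with a bond order of 1.40. C3-C6 has covered 54% of the way to its product bond order. At one end of C3-C6 the calculation shows a charge of 0.36 e on C3 at the reactant end of the path and a charge of 0.37 e on C3 at the transition state. At the other end it shows a charge of 0.13 e on C6 at the reactant end of the path and a charge of 0.08 e on C6 at the transition state. As to where the saddle point stands on the path, the blind forecast that the transition state would be central holds: the saddle point is central.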